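`C[SiH:9](C)[C:4](c1ccoc1)=[O:6]`

Si9-O6 to make and Si9-C4 to break: these are the bonds at stake in `C[SiH:9](C)[C:4](c1ccoc1)=[O:6]>>C[SiH:9](C)[O:6][C:4]c1ccoc1`. The step drawn here, read from left to right, is a 1,2-shift of silicon from carbon to oxygen in an acylsilane.

In the reactant, C4 is a carbonyl carbon with three neighbours: O6 through a double bond, Si9, and a carbon of a furan ring. The ring carbon attached to C4 is separated from the ring oxygen by one other carbon. Si9 carries two methyl groups and one hydrogen, and C4 is its fourth neighbour. Si9 passes from C4 to O6, taking those three substituents with it, and C4-O6 drops to a single bond. In the product, O6 stands between Si9 and C4 as a two-coordinate oxygen. C4 has two neighbours, O6 and the ring carbon, and bears no hydrogen. As drawn it is a carbene carbon, which makes the product a siloxycarbene. Neither side carries a formal charge.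

The zero of every barrier is the reactant at its lowest located minimum; the geometries are those optimised in the gas phase, and a solvent model enters by single-point energies on them; barriers are told in electronic energy, at B3LYP-D3(BJ)/def2-SVP. For this step a barrier of 37.3 kcal/mol in the gas phase stands beside one of 37.9 kcal/mol in a conductor-like polarizable continuum model of toluene: the change of medium shifts the barrier by +0.6 kcal/mol. With 105 steps of this class counted, the shifts centre on a median of +0.5 kcal/mol, with eight of ten inside +0.1 kcal/mol to +0.9 kcal/mol; this step belongs to those counted and lies within that span. For a further step that belongs to this class, add 0.5 kcal/mol to its barrier in the gas phase to estimate the one in the conductor-like model of toluene, the margin being 0.4 kcal/mol (so far does the span reach from its median); no error of a continuum model is in that margin, only the spread of the shift; at 0.4 kcal/mol the margin is over half of the median's 0.5 kcal/mol: the rule says which way the barrier shifts rather than how far. On the present step 37.3 kcal/mol plus 0.5 kcal/mol comes out at 37.8 kcal/mol, while the conductor-like model of toluene gives 37.9 kcal/mol; the gap, 0.1 kcal/mol, lies inside the margin; had nothing been added, 0.6 kcal/mol would lie between the two.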